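`O=[C:1](O)[NH:8][CH:3](O)[OH:4]`

The ring of four reacting atoms at the saddle point, C1, N8, C3 and O4, belongs to the step `O=[C:1](O)[NH:8][CH:3](O)[OH:4]>>[H]/[N:8]=[CH:3]\O.O=[C:1](O)[OH:4]`. In this step, as in every member of its class, a carbon-oxygen bond forms, a carbon-nitrogen bond breaks, a carbon-oxygen bond breaks and a carbon-nitrogen single bond becomes a double bond; the members are steps that start from one molecule, all from two public data sets and recomputed here. The sorting looks at the changing bonds and at which of them share an atom, at nothing beyond in the molecule; the members hold up to 10 non-hydrogen atoms. The reactant is one open-chain molecule in which the nitrogen N8 bears one hydrogen and links the two carbon atoms C1 and C3. C1 is the carbon of a carbamic acid unit: it carries a doubly bonded oxygen, a hydroxyl group and N8. C3 carries one hydrogen, N8 and two hydroxyl groups, and the oxygen of one of these hydroxyl groups is O4. O4 stands on C3 in the reactant and on C1 in the products. N8-C1 breaks, and the one molecule becomes two. C3-O4 breaks in the same step, C1-O4 forms as a new bond, and C3-N8 rises to a double bond. The product that holds C1 is carbonic acid, where C1 now bears three oxygen atoms and no nitrogen. The product that holds C3 and N8 is formimidic acid, where C3 now bears one hydroxyl group and one hydrogen beside its double bond to N8. Measured from the minimum at the reactant end of the path, the two barriers share one level, B3LYP-D3(BJ)/def2-SVP in the gas phase, which also gave geometries and harmonic frequencies; in this class one molecule passes through the saddle point. To the electronic barrier is added the change in zero-point energy, the energy that a molecule's vibrations keep even at absolute zero. -2.0 kcal/mol: that is the correction of this step, whose barrier is 62.2 kcal/mol in electronic energy and 60.2 kcal/mol with zero-point energy. 134 steps of the class are counted: their median correction is -3.2 kcal/mol, and four of five run from -4.0 kcal/mol to -2.3 kcal/mol; this step's correction lies over that range. With 3.2 kcal/mol taken off, the electronic barrier met the barrier with zero-point energy within 0.9 kcal/mol in at least four of five counted steps; the same serves for a further step of the class. Applied here the rule yields 59.0 kcal/mol, the calculation 60.2 kcal/mol; that leaves 1.2 kcal/mol, which is outside the margin.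

How often such an estimate holds was counted on some computed cases of the class; for further cases it may hold less often.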